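`COC[C:3]1([C:9](=O)[N:1]=[N+:4]=[N-:6])CC1>>COC[C:3]1([N:1]=[C:9]=O)CC1.[N:4]#[N:6]`

`O=[C:9]([N:1]=[N+:4]=[N-:6])[C:3]1(c2ccccc2Cl)CC1>>[N:6]#[N:4].O=[C:9]=[N:1][C:3]1(c2ccccc2Cl)CC1`

Read from left to right, both reactions drawn here are of one class: each is a Curtius rearrangement.

The single change between the two structures lies on C3: the methoxymethyl member carries a methoxymethyl group there, and the 2-chlorophenyl member carries a 2-chlorophenyl group, a benzene ring with chlorine on the carbon next to the point of attachment. Each reactant is an acyl azide built on a cyclopropane. C3 is an atom of that three-membered ring, and its two ring neighbours are methylene carbons. C3 also bears the carbonyl carbon C9, which holds the carbonyl oxygen and the azide chain of N1, N4 and N6. N1 is the chain atom bonded to C9, N4 is the central atom with the formal positive charge, and N6 is the terminal atom with the formal negative charge. In both reactions, C3-N1 forms, C3-C9 breaks and N1-N4 breaks. C9-N1 rises to a double bond, and N4-N6 rises to a triple bond. The varied group stands directly on C3, an atom that gains one bond and loses another. The products of each reaction are dinitrogen, made up of N4 and N6, and an isocyanate in which N1 joins C3 to C9, C9 keeps its oxygen, and C3 keeps both its cyclopropane ring and the varied group.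

Either member's barrier starts from the reactant at its lowest located minimum; the numbers compared are electronic energies at B3LYP-D3(BJ)/def2-SVP; which barrier is the lower is said only for gaps over 1.0 kcal/mol; each structure is the one optimised in the gas phase, with the solvent model added by a single-point calculation.

In the gas phase one finds a barrier of 41.2 kcal/mol for the methoxymethyl member and of 40.0 kcal/mol for the 2-chlorophenyl member; between the two lies a gap of 1.2 kcal/mol, the 2-chlorophenyl member being the lower.

The barriers in a conductor-like polarizable continuum model of toluene are 39.9 kcal/mol for the methoxymethyl member and 39.2 kcal/mol for the 2-chlorophenyl member: 0.7 kcal/mol apart, and so too close to call.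

The barriers move by -1.3 kcal/mol for the methoxymethyl member and by -0.8 kcal/mol for the 2-chlorophenyl member between the gas phase and the conductor-like model of toluene; with its sign, as the 2-chlorophenyl member's barrier less the methoxymethyl member's, the gap reads -1.2 kcal/mol and then -0.7 kcal/mol: a move of 0.5 kcal/mol.

With 238 pairs of 183 reactions of this class counted, a barrier's move has a median size of 0.8 kcal/mol, a gap's move one of 0.1 kcal/mol, and eight of ten gaps move by no more than 0.3 kcal/mol; the order that is called in the gas phase, in 100 pairs, stands in the conductor-like model of toluene in 91, is turned round in none and is too close to call in 9; the class's count takes in this pair too.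

Where a further pair of the class comes in, what the gap is in the gas phase serves as the estimate in the conductor-like model of toluene, and eight of ten stay within 0.3 kcal/mol of that; a barrier by itself moves by 0.8 kcal/mol in the median, at least twice as far as a gap (0.1 kcal/mol); these numbers are on the change of medium alone, not on how true the continuum model is.

This pair's own move of the gap, 0.5 kcal/mol, lies beyond the 0.3 kcal/mol that covers eight cases of ten; the pair's order, called in the gas phase, comes too close to call in the conductor-like model of toluene.

How often such an estimate holds was counted on some computed cases of the class; for further cases it may hold less often.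

The gas-phase barriers are better taken from ωB97M-V/def2-TZVP, which on the same geometries gives 32.3 kcal/mol for the methoxymethyl member and 32.2 kcal/mol for the 2-chlorophenyl member. By those values the two barriers are too close to rank.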